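`CCC[NH2+:3][BH3-:1].C1CC1[N:4]=[CH2:8]>>CCC[NH:3][BH2:1].C1CC1[NH:4][CH3:8]`

`c1ccc([NH2+:3][BH3-:1])cc1.C1CC1[N:4]=[CH2:8]>>c1ccc([NH:3][BH2:1])cc1.C1CC1[NH:4][CH3:8]`

The two reactions drawn here belong to one class: read from left to right, each is a transfer of two hydrogens from an amine borane to an imine.

The same imine stands in the propyl member and the phenyl member: C8 is a methylene carbon, doubly bonded to N4, and N4 carries a cyclopropyl group. That cyclopropyl ring has three carbon atoms and is drawn unchanged on both sides of each reaction. Each amine borane joins N3, drawn with a positive charge, to B1, drawn with a negative charge; N3 carries two hydrogens, one of them H3, and B1 carries three, one of them H1. In both members two bonds form and two break. H3 passes from N3 to N4: H3-N3 breaks and H3-N4 forms. H1 passes from B1 to C8: B1-H1 breaks and H1-C8 forms. C8-N4 drops to a single bond. The one group that is changed stands on N3: a propyl chain in the propyl member, a phenyl ring in the phenyl member. It is bonded directly to N3, an atom that loses a bond. Each member gives a neutral compound in which N3, now with one hydrogen and that group, is bonded to B1, which keeps two hydrogens. The second product is common to both: a secondary amine in which N4 carries the former H3, the cyclopropyl group and a methyl group whose carbon is C8.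

A gap is called only where it is larger than 1.0 kcal/mol; either member's barrier starts from the separated molecules; both levels use one set of geometries, optimised at B3LYP-D3(BJ)/def2-SVP; the kind of energy and the medium stay the same throughout: electronic energy, in the gas phase.

At B3LYP-D3(BJ)/def2-SVP one finds a barrier of 6.4 kcal/mol for the propyl member and of 3.9 kcal/mol for the phenyl member: the two lie 2.5 kcal/mol apart, and the phenyl member has the lower barrier.

At B3LYP-D3(BJ)/def2-TZVP, the propyl member has a barrier of 11.9 kcal/mol and the phenyl member one of 8.5 kcal/mol: the phenyl member has the lower barrier, by 3.4 kcal/mol.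

The propyl member's barrier moves by +5.5 kcal/mol from B3LYP-D3(BJ)/def2-SVP to B3LYP-D3(BJ)/def2-TZVP, the phenyl member's by +4.6 kcal/mol; taken as the phenyl member's barrier less the propyl member's, the gap is -2.5 kcal/mol at B3LYP-D3(BJ)/def2-SVP and -3.4 kcal/mol at B3LYP-D3(BJ)/def2-TZVP, a move of 0.9 kcal/mol.

Taking the counted pairs of the class together, 75 pairs of 80 reactions, a single barrier moves by a median of 4.6 kcal/mol, the gap of a pair by a median of 0.3 kcal/mol, signs left aside; eight of ten gaps stay within 0.9 kcal/mol; where the gap is called at B3LYP-D3(BJ)/def2-SVP, in 43 pairs, the order holds at B3LYP-D3(BJ)/def2-TZVP in 36, turns in none and is too close to call in 7; this pair is among those counted.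

If a further pair of this class is in question, the gap at B3LYP-D3(BJ)/def2-TZVP is usually found within 0.9 kcal/mol of the gap at B3LYP-D3(BJ)/def2-SVP; the barriers themselves move at least twice as far: 4.6 kcal/mol in the median against 0.3 kcal/mol; these numbers are on the change of level alone, not on how true either level is.

This pair's gap moves by 0.9 kcal/mol, within the allowance of 0.9 kcal/mol; the pair's order holds: the phenyl member has the lower barrier at B3LYP-D3(BJ)/def2-SVP and at B3LYP-D3(BJ)/def2-TZVP.

How often such an estimate holds was counted on some computed cases of the class; for further cases it may hold less often.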